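`O=c1o[cH:7][cH:2][cH:9][c:6]1C(F)(F)F.[CH:3]#[CH:4]`

One group changes between these two reactions: a hydrogen on C4 of the alkyne becomes a methoxy group. Everything else stays as it is. Let us put the two side by side on the board, the hydrogen member `O=c1o[cH:7][cH:2][cH:9][c:6]1C(F)(F)F.[CH:3]#[CH:4]>>O=C1O[C@H:7]2[CH:2]=[CH:9][C@:6]1(C(F)(F)F)[CH:3]=[CH:4]2` and the methoxy member `O=c1o[cH:7][cH:2][cH:9][c:6]1C(F)(F)F.CO[C:4]#[CH:3]>>CO[C:4]1=[CH:3][C@@:6]2(C(F)(F)F)C(=O)O[C@@H:7]1[CH:2]=[CH:9]2`. Both start from the same ring partner, `O=c1o[cH:7][cH:2][cH:9][c:6]1C(F)(F)F`, which carries a trifluoromethyl group on C6. Two bonds form in each reaction, C6-C3 and C7-C4. In the product, C3 and C4 stay joined and bridge the ring from C6 to C7. The methoxy group therefore stands directly on an atom that gains a bond, and its neighbour C3 takes the other new bond.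

That leaves us with some open questions. What does a group on C4 do to the barrier? Does it touch the bond at its own carbon, the bond at C3, or both? And where does each step end?

One word on the energies: barriers are counted from the separated molecules; unless something else is named they are given in electronic energy, in the gas phase, at ωB97M-V/def2-TZVP//B3LYP-D3(BJ)/def2-SVP. Now the effect of the change: from the hydrogen member to the methoxy member the barrier in electronic energy above the separated molecules at ωB97M-V/def2-TZVP//B3LYP-D3(BJ)/def2-SVP in the gas phase goes down by 1.4 kcal/mol, from 22.2 kcal/mol to 20.8 kcal/mol.

We go to the two transition states, and we take the new bonds one at a time. Bond orders are Wiberg bond orders in the IAO basis, at B3LYP-D3(BJ)/def2-SVP. In the calculation, the transition state is early in both members. The methoxy group stands on C4. The bond to ask about next is therefore C7-C4. For that bond and for the progress of both new bonds, the two members are about the same in the C7-C4 distance, the share of its change in bond order that C6-C3 has made and the share of its change in bond order that C7-C4 has made, all at the transition state.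

Now the other new bond, C6-C3, made at the neighbouring alkyne carbon. Side by side, C6-C3 at the transition state of the hydrogen member, 2.30 Å, is shorter than that bond at the transition state of the methoxy member, 2.37 Å. Within each member we compare the two new bonds. C7-C4 at the transition state of the hydrogen member, 2.14 Å, is shorter than C6-C3, 2.30 Å, and C6-C3 at the transition state of the methoxy member, 2.37 Å, is longer than C7-C4, 2.13 Å.

Where does each step end? Across the two products, the calculation finds that the reaction energy in electronic energy between the separate, relaxed molecules of the two sides at ωB97M-V/def2-TZVP//B3LYP-D3(BJ)/def2-SVP in the gas phase for the methoxy member, -50.8 kcal/mol, is lower than that for the hydrogen member, -40.6 kcal/mol.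

Does the C6-C3 distance at the transition state go along with the barrier in this pair?

In this pair the lower barrier in electronic energy above the separated molecules at ωB97M-V/def2-TZVP//B3LYP-D3(BJ)/def2-SVP in the gas phase goes with the longer C6-C3 distance at the transition state.

We close on a second pair of barriers. Here the computed comparison is that the barrier in electronic energy above the separated molecules at B3LYP-D3(BJ)/def2-SVP in the gas phase for the hydrogen member, 17.9 kcal/mol, is higher than that for the methoxy member, 16.6 kcal/mol.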